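Notes for later, starting at the reactant end of the path, with the open chain `C[Si](C)(C)C[C:2](=[CH2:4])[N-:5][N+:1]#[C:7]C`. Walking along it: C4 is a terminal methylene carbon, double-bonded to C2. C2 has two further neighbours, the trimethylsilylmethyl group and N5. N5 carries the formal minus charge and is joined to N1, which carries the formal plus charge. N1 is triple-bonded to C7, and C7 bears a methyl group. So the chain runs through five atoms, C4, C2, N5, N1 and C7, and both of its ends are carbon. C4 has one neighbour among these atoms, and C7 has one too.

The whole step as drawn: `C[Si](C)(C)C[C:2](=[CH2:4])[N-:5][N+:1]#[C:7]C>>C[Si](C)(C)C[C:2]1=[N:5][N:1]=[C:7](C)[CH2:4]1`.

As drawn, from left to right, this step is a 1,5-electrocyclisation of an N-vinyl nitrile imine.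

The molecule on the right is a five-membered ring with no formal charges. Going round it: C2, N5, N1, C7, C4. The trimethylsilylmethyl group stays on C2 and the methyl group stays on C7.

Now the bonds, read off the drawing. One bond forms: C7-C4 closes the ring. C2-C4 drops to a single bond. N5-C2 rises to a double bond. C7-N1 is drawn triple on the left and double on the right. So four bonds to keep an eye on, and C7 and C4 are the atoms to watch.

Conventions for these notes: unless something else is named, an energy here is an electronic energy at B3LYP-D3(BJ)/def2-SVP in the gas phase, and a barrier is counted from the minimum at the reactant end of the path. Also, the bond orders are of Wiberg's kind, in the IAO basis and the charges are IAO charges.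

Where does the transition state lie? The transition state lies at 28% of the stretch of the path in which the bonds change. Judged by how far the bond change has come at the transition state, 26% (under 40% early, over 60% late), the transition state is early; the per cent of the stretch says where it lies on the way, which is another measure.

How high is it? The calculation finds a barrier of 16.5 kcal/mol in electronic energy above the minimum at the reactant end of the path at B3LYP-D3(BJ)/def2-SVP in the gas phase. Right beside it stands a barrier of 13.5 kcal/mol in electronic energy above the minimum at the reactant end of the path at ωB97M-V/def2-TZVP//B3LYP-D3(BJ)/def2-SVP in the gas phase. The path has a single stage.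

At which point of the stretch is C7-C4 half changed? C7-C4 is half changed at 47% of the stretch of the path in which the bonds change.

Back to C7 and C4, the atoms to look at along the path: 50% into the stretch of the path in which the bonds change, the electronic energy at B3LYP-D3(BJ)/def2-SVP in the gas phase stands at 11.1 kcal/mol above the minimum at the reactant end of the path; C7-C4 is 2.18 Å long (bond order 0.58).

Staying with C7-C4, the ring bond: 97% into that stretch the energy stands at -24.9 kcal/mol; C7-C4 is 1.67 Å long (bond order 0.95).

The point at 97% of that stretch is not the path's end: its energy stands 16.1 kcal/mol above the minimum at the product end of the path. For the whole step, the computed figure is a reaction energy of -41.0 kcal/mol in electronic energy between the minima at the two ends of the path at B3LYP-D3(BJ)/def2-SVP in the gas phase. On the same geometries the more reliable ωB97M-V/def2-TZVP gives this step a reaction energy of -51.8 kcal/mol.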